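Two fluorines sit on the reacting carbon of one molecule, and a methoxy group and a neighbouring ketone sit at the reacting double bond of the other: `F[C:6]F.CO[C:1]1=[CH:5]CCC1=O>>CO[C@@:1]12C(=O)CC[C@@H:5]1[C:6]2(F)F`.

The step drawn here, read from left to right, is an addition of a singlet carbene to an alkene (cyclopropanation).

What are the two molecules on the left? One is difluorocarbene, a lone carbon, C6, with two bonds in all. The other is a cyclic ketone with a five-membered ring that holds one double bond.

How is that ring built around the alkene? C1 carries the methoxy oxygen and is bonded directly to the carbonyl carbon. C5, at the far end of the double bond, carries one hydrogen and a methylene group. A second methylene group links that one to the carbonyl carbon.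

Which bonds change? C6-C1 and C6-C5 are new on the product side, and C1-C5 drops to a single bond. No bond breaks.

What stands on the right? There is one product, a bicyclic ketone in which a three-membered ring is fused to the five-membered ring. The corners of the new ring are C1, C5 and C6, and C1-C5 is the edge that both rings share. C1 and C5 are drawn as stereocentres.

Each reaction energy is taken between the separate, relaxed molecules of the two sides; one set of geometries, optimised at B3LYP-D3(BJ)/def2-SVP, serves both levels; electronic energies in the gas phase are used throughout.

At B3LYP-D3(BJ)/def2-SVP this step's reaction energy is -45.7 kcal/mol; at B3LYP-D3(BJ)/def2-TZVP it is -35.8 kcal/mol: a shift of +9.9 kcal/mol.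

In this class, with 134 steps counted, the median shift is +9.4 kcal/mol, with eight of ten between +8.7 kcal/mol and +10.1 kcal/mol; this step, one of those counted, lies inside that span.

For a further step of this class, add 9.4 kcal/mol to the value at B3LYP-D3(BJ)/def2-SVP, and the result estimates its reaction energy at B3LYP-D3(BJ)/def2-TZVP, with a margin of 0.7 kcal/mol (how far the span above reaches from its median); that margin is on the change of level alone.

For this step the rule yields -45.7 kcal/mol plus 9.4 kcal/mol, that is -36.3 kcal/mol; the value computed at B3LYP-D3(BJ)/def2-TZVP is -35.8 kcal/mol, a gap of 0.5 kcal/mol, inside the margin.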